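Exam question: what does "the barrier" mean for the step `CC(=O)/[CH:2]=[N+:7](\C)[CH2-:6].COC[CH:4]=[CH2:5]>>COC[C@@H:4]1[C@H:2](C(C)=O)[N:7](C)[CH2:6][CH2:5]1`, and which values can be quoted for its one saddle point?

C2-C4 and C6-C5 are the two bonds that form, and C4-C5 and C2-N7 each drop to a single bond. No bond breaks outright. C2 carries the acetyl group, C4 the methoxymethyl group and N7 a methyl group. C6 is the methylene end, with a formal negative charge, beside the formal positive charge on N7. The drawn product holds a five-membered ring. The step drawn here, read from left to right, is a 1,3-dipolar cycloaddition of an azomethine ylide to an alkene. The saddle point between the two ends has the endo shape, with the acetyl carbonyl group s-cis to the reacting C2-N7 double bond.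

Three questions are open. How high does this saddle point stand? Above which zero is it counted? What becomes of the number when the kind of energy changes?

Unless something else is named, barriers are counted from the separated molecules and given in electronic energy, in the gas phase, at ωB97M-V/def2-TZVP//B3LYP-D3(BJ)/def2-SVP. The calculation places the step at a barrier that comes to 1.9 kcal/mol above the separated molecules, in electronic energy at ωB97M-V/def2-TZVP//B3LYP-D3(BJ)/def2-SVP in the gas phase. The same saddle point, referred to a different zero, carries a barrier that comes to 7.8 kcal/mol above the complex of the two partners, in electronic energy at ωB97M-V/def2-TZVP//B3LYP-D3(BJ)/def2-SVP in the gas phase.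

Now the kinds of energy, taken in turn from the bare electronic value. The first stop is zero-point energy, with a barrier that comes to 3.5 kcal/mol above the separated molecules, in electronic energy with zero-point energy at ωB97M-V/def2-TZVP//B3LYP-D3(BJ)/def2-SVP in the gas phase. The next stop is enthalpy, with a barrier that comes to 2.9 kcal/mol above the separated molecules, in enthalpy at ωB97M-V/def2-TZVP//B3LYP-D3(BJ)/def2-SVP in the gas phase.

The quantity that enters the rate constant in transition-state theory is the difference between the saddle point and the starting state once all the thermal motions of the molecules are counted in.

This free energy of activation has as its first value a barrier that comes to 17.1 kcal/mol above the separated molecules, in free energy (harmonic, 1 atm) at ωB97M-V/def2-TZVP//B3LYP-D3(BJ)/def2-SVP in the gas phase. The treatment of the low modes comes next and brings a barrier that comes to 17.3 kcal/mol above the separated molecules, in free energy (low modes after Grimme, 1 atm) at ωB97M-V/def2-TZVP//B3LYP-D3(BJ)/def2-SVP in the gas phase. The standard state is the remaining choice. With the harmonic treatment, the step then has a barrier that comes to 15.2 kcal/mol above the separated molecules, in free energy (harmonic, 1 M) at ωB97M-V/def2-TZVP//B3LYP-D3(BJ)/def2-SVP in the gas phase. With the low modes treated after Grimme, it has a barrier that comes to 15.4 kcal/mol above the separated molecules, in free energy (low modes after Grimme, 1 M) at ωB97M-V/def2-TZVP//B3LYP-D3(BJ)/def2-SVP in the gas phase.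

Where does the step lead? The path closes on a reaction energy of -50.5 kcal/mol between the minima at the two ends of the path, in electronic energy at ωB97M-V/def2-TZVP//B3LYP-D3(BJ)/def2-SVP in the gas phase. The geometry level has a reaction energy of -41.8 kcal/mol between the minima at the two ends of the path, in electronic energy at B3LYP-D3(BJ)/def2-SVP in the gas phase.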